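`Brc1ccc([CH2:4][CH2:5][O:2][CH:3]=[O:1])cc1`

Notes to self, on what "the barrier" means for one saddle point.

The ring of six atoms at the transition state runs H4, C4, C5, O2, C3, O1 and closes back on H4. The step as drawn: `Brc1ccc([CH2:4][CH2:5][O:2][CH:3]=[O:1])cc1>>[OH:1][CH:3]=[O:2].Brc1ccc([CH:4]=[CH2:5])cc1`

As drawn, from left to right, this step is an ester pyrolysis (syn elimination of an acid from a carboxylic or carbonic ester).

Reading the drawing: H4 sits on C4 in the ester and on O1 in the acid. So H4-C4 breaks and H4-O1 forms. C5-O2 breaks as well, which frees the acid from the carbon chain. C4-C5 rises to a double bond, giving the styrene-type alkene. Within the ester group, C3-O1 drops to a single bond and O2-C3 rises to a double bond. The bromine-bearing ring comes through unchanged in the drawing.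

Open questions. How high is this saddle point above the ester? How much does that height move with the kind of energy quoted? And how much with the method, on the same structures?

For these notes, what follows is electronic energy at ωB97M-V/def2-TZVP on geometries from B3LYP-D3(BJ)/def2-SVP in the gas phase wherever nothing else is named, with each barrier counted from the reactant at its lowest located minimum.

Bare electronic energy comes first: the saddle point stands at a barrier of 50.3 kcal/mol in electronic energy above the reactant at its lowest located minimum at ωB97M-V/def2-TZVP//B3LYP-D3(BJ)/def2-SVP in the gas phase. With zero-point energy included, the step has a barrier of 45.6 kcal/mol in electronic energy with zero-point energy above the reactant at its lowest located minimum at ωB97M-V/def2-TZVP//B3LYP-D3(BJ)/def2-SVP in the gas phase. Enthalpy gives a barrier of 45.5 kcal/mol in enthalpy above the reactant at its lowest located minimum at ωB97M-V/def2-TZVP//B3LYP-D3(BJ)/def2-SVP in the gas phase. The harmonic treatment of free energy gives a barrier of 46.3 kcal/mol in free energy (harmonic, 1 atm) above the reactant at its lowest located minimum at ωB97M-V/def2-TZVP//B3LYP-D3(BJ)/def2-SVP in the gas phase. On the other standard state, the same treatment gives a barrier of 46.3 kcal/mol in free energy (harmonic, 1 M) above the reactant at its lowest located minimum at ωB97M-V/def2-TZVP//B3LYP-D3(BJ)/def2-SVP in the gas phase.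

The treatment of low modes after Grimme places each vibration's entropy between that of a harmonic oscillator and that of a free rotor, closer to the rotor the softer the vibration, while zero-point energy and enthalpy stay harmonic. With it, the step has a barrier of 45.8 kcal/mol in free energy (low modes after Grimme, 1 atm) above the reactant at its lowest located minimum at ωB97M-V/def2-TZVP//B3LYP-D3(BJ)/def2-SVP in the gas phase. The other standard state gives a barrier of 45.8 kcal/mol in free energy (low modes after Grimme, 1 M) above the reactant at its lowest located minimum at ωB97M-V/def2-TZVP//B3LYP-D3(BJ)/def2-SVP in the gas phase.

The same ladder can be walked at the level of the geometries, rung by rung. On the first rung, going from electronic energy to electronic energy with zero-point energy at B3LYP-D3(BJ)/def2-SVP in the gas phase lowers the barrier, counted from the reactant at its lowest located minimum, by 4.7 kcal/mol. On the next, going from electronic energy to enthalpy at B3LYP-D3(BJ)/def2-SVP in the gas phase lowers the barrier, counted from the reactant at its lowest located minimum, by 4.8 kcal/mol. Then, going from electronic energy to free energy (harmonic, 1 atm) at B3LYP-D3(BJ)/def2-SVP in the gas phase lowers the barrier, counted from the reactant at its lowest located minimum, by 4.0 kcal/mol. And on the last one worth noting, going from electronic energy to free energy (low modes after Grimme, 1 atm) at B3LYP-D3(BJ)/def2-SVP in the gas phase lowers the barrier, counted from the reactant at its lowest located minimum, by 4.5 kcal/mol.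

Now the method, with the structures held still. Keeping the structures of the saddle point and of the minima on both sides as B3LYP-D3(BJ)/def2-SVP gave them, the barrier in electronic energy above the reactant at its lowest located minimum in the gas phase is 45.8 kcal/mol at B3LYP-D3(BJ)/def2-SVP, 45.6 kcal/mol at B3LYP-D3(BJ)/def2-TZVP, 55.2 kcal/mol at M06-2X/6-31G(d), 46.9 kcal/mol at PBE0-D3(BJ)/def2-TZVP and 50.3 kcal/mol at ωB97M-V/def2-TZVP.

Each of these can be set against the geometry's own level. For the first pair, going from B3LYP-D3(BJ)/def2-SVP to B3LYP-D3(BJ)/def2-TZVP//B3LYP-D3(BJ)/def2-SVP, in electronic energy in the gas phase, moves the barrier, counted from the reactant at its lowest located minimum, by 0.2 kcal/mol, which counts as about the same. For the next, going from B3LYP-D3(BJ)/def2-SVP to M06-2X/6-31G(d)//B3LYP-D3(BJ)/def2-SVP, in electronic energy in the gas phase, raises the barrier, counted from the reactant at its lowest located minimum, by 9.4 kcal/mol. For the remaining one, going from B3LYP-D3(BJ)/def2-SVP to PBE0-D3(BJ)/def2-TZVP//B3LYP-D3(BJ)/def2-SVP, in electronic energy in the gas phase, raises the barrier, counted from the reactant at its lowest located minimum, by 1.1 kcal/mol.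

That leaves where the step leads, to the acid and the alkene.

The step has a reaction energy in electronic energy between the minima at the two ends of the path at B3LYP-D3(BJ)/def2-SVP in the gas phase that comes to 7.8 kcal/mol.

It also has a reaction energy in electronic energy between the minima at the two ends of the path at ωB97M-V/def2-TZVP//B3LYP-D3(BJ)/def2-SVP in the gas phase that comes to 8.6 kcal/mol.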